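What happens to the bonds and to the energy along the reaction `COC(=O)[N-:3][N+:2](C)=[CH2:9].C/[CH:7]=[CH:5]\OC(F)(F)F>>COC(=O)[N:3]1[N:2](C)[CH2:9][C@H:7](C)[C@@H:5]1OC(F)(F)F`, and how high is its barrier?

At the reactant end of the path there are two separate molecules. One of them, `COC(=O)[N-:3][N+:2](C)=[CH2:9]`, is built on a chain of three atoms: C9, N2 and N3. C9 is a methylene end, doubly bonded to N2. N2 bears a formal positive charge and a methyl group. N3 bears a formal negative charge and is bonded to the carbonyl carbon of the methyl ester group. The other molecule, `C/[CH:7]=[CH:5]\OC(F)(F)F`, holds the double bond between C7 and C5. C7 carries a methyl group and a hydrogen. C5 carries a hydrogen and the oxygen of the trifluoromethoxy group, and as drawn this oxygen and the methyl group stand on the same side of the double bond.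

As drawn, from left to right, this step is a 1,3-dipolar cycloaddition of an azomethine imine to an alkene.

The drawing tells which atoms have to meet. C9-C7 forms and N3-C5 forms, so each end of the three-atom chain is joined to one carbon of the double bond. C9-N2 drops to a single bond, and C7-C5 drops to a single bond. The drawn product, `COC(=O)[N:3]1[C@@H:5](OC(F)(F)F)[C@@H:7](C)[CH2:9][N:2]1C`, is a five-membered ring of two nitrogen atoms and three carbon atoms, and it has no formal charges. In it the methyl group sits on C7, the trifluoromethoxy group on C5 and the ester group on N3.

The setting, unless another is named: electronic energy, B3LYP-D3(BJ)/def2-SVP, the gas phase, with a barrier measured from the complex of the two partners. The charges are IAO charges and the bond orders are of Wiberg's kind, in the IAO basis.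

The atoms to watch are the pair C9 and C7 and the pair N3 and C5. At 3% of the stretch of the path in which the bonds change, the electronic energy at B3LYP-D3(BJ)/def2-SVP in the gas phase is 6.1 kcal/mol above the complex of the two partners, with C9-C7 at 2.82 Å (bond order 0.06), N3-C5 at 2.61 Å (0.06).

Where does the transition state lie on this stretch? 40% of the stretch of the path in which the bonds change lies before the transition state.

How far have the two forming bonds come at that point? The two forming bonds have made 30% of their change in bond order at the transition state, on average: by that measure (under 40% early, over 60% late) it is early; where it lies on the way, in per cent of the stretch, is another measure.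

How high is the barrier? The calculation gives a barrier of 11.6 kcal/mol above the complex of the two partners, in electronic energy at B3LYP-D3(BJ)/def2-SVP in the gas phase. Beside it stands a barrier of 14.4 kcal/mol above the complex of the two partners, in electronic energy at ωB97M-V/def2-TZVP//B3LYP-D3(BJ)/def2-SVP in the gas phase.

Along the path the bonds change in one stage.

The bonds to look at again are C9-C7 and N3-C5. At 97% of the stretch of the path in which the bonds change, the electronic energy at B3LYP-D3(BJ)/def2-SVP in the gas phase is 27.4 kcal/mol below the complex of the two partners, with C9-C7 at 1.55 Å (bond order 0.97), N3-C5 at 1.59 Å (0.90).

The point at 97% of that stretch is not the path's end: its energy stands 15.7 kcal/mol above the minimum at the product end of the path. The step has a -43.1 kcal/mol reaction energy between the minima at the two ends of the path, in electronic energy at B3LYP-D3(BJ)/def2-SVP in the gas phase.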